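The forecaster sees the structures, the bonds that change, the level and the medium, and it sees no number of the calculation: no energy and no length. On the board we write the step as drawn: `s1c(-c2cc(Cl)ccc2)c(c2c1cccc2)/[CH:10]=[N:3]\c1ccc(cc1)F.C1C[CH:4]=[C:2](CC1)[N:8]1CCC[C@H]1[C:1](=O)[OH:11]>>C1C[C@@H]([C:1]([O-:11])=O)/[N+:8](=[C:2]2\CCCC[C@H:4]2[C@H:10](c2c(sc3ccccc32)-c2cccc(Cl)c2)[NH:3]c2ccc(F)cc2)C1`

As drawn, the step is an addition of a proline enamine to an imine.

Let us read the drawing together. In the substrate, N3 and C10 share a double bond. N3 carries the para-fluorophenyl ring, and C10 carries a benzothiophene bearing a chlorophenyl group. The enamine has a five-membered proline ring and a six-membered carbocycle. N8 is bonded to C2, and C2 and C4 share a double bond. The acid group carries H11 on O11. As drawn, C10-C4 forms, N3-H11 forms and H11-O11 breaks. N8-C2 becomes double, while C2-C4 and N3-C10 each drop to a single bond. The product carries a positive formal charge on N8 and a negative one on O11.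

Now we let the forecaster think aloud. The forecaster pictured C4 attacking C10 with the acid handing H11 to N3 in one cyclic event. It reasoned that the acid should activate the imine from close by. It expected the benzothiophene and its chlorophenyl neighbour to hinder the approach of the cyclohexene ring. It also expected the imine to lose part of its aryl conjugation. The forecaster argued that nothing around the molecules would help the charges to separate. Out of these points the forecaster judged the height of the barrier.

For the proton, the forecaster reasoned that N3 should become a stronger base than the carboxylate once C10-C4 begins to form, since electron density should flow onto N3. It expected the transfer to be advanced at the transition state. It also expected the cost of separating charge to keep the proton from leaving entirely. The forecaster concluded that H11 should sit near the middle of the span between O11 and N3.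

Now we turn to the calculation. Behind the energies and coordinates stands a neural network potential, OrbMol v2. From here on, gas-phase free energy (298 K and 1 atm, low modes after Grimme) is meant, measured from the two partners' complex, where nothing else is named.

How high is the saddle point? The climb comes out as a barrier of 18.5 kcal/mol. The blind guess of 14.0 kcal/mol for the barrier was 4.5 kcal/mol too low. The step as a whole comes with a 6.1 kcal/mol reaction energy, between the two end minima. The barrier belongs to one initial conformer.

We go to the geometry, and to the new carbon-carbon bond. The product has a C10-C4 length of 1.58 Å at the product end of the path, and the saddle point has a C10-C4 length of 2.27 Å in the transition structure.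

To say how far each bond has changed, we need one more convention: bond orders are Wiberg's, from GFN2-xTB. Around the new bond the saddle point has C10-C4 with a bond order of 0.30 in the transition structure, C2-C4 with a bond order of 1.39 and N8-C2 with a bond order of 1.35. On the imine and the carboxyl group we find N3-C10 with a bond order of 1.38 and O11-C1 with a bond order of 1.41.

That leaves the proton, and we take its nitrogen side. The product has N3-H11 at 1.02 Å at the end of the path. The saddle point shows N3-H11 with a bond order of 0.78 in the transition structure and an N3-H11 distance of 1.06 Å in the transition state. The guess of 1.32 Å for N3-H11 proved 0.26 Å too long.

On the oxygen side, the reactants have H11-O11 at 0.98 Å at the reactant end of the path. The saddle point shows H11-O11 with a bond order of 0.12 at the saddle and an H11-O11 distance of 1.58 Å in the transition structure. The forecast of 1.22 Å for H11-O11 came out 0.36 Å too short. The potential stands in for ωB97M-V with def2-TZVPD. One shift fitted to DFT on similar steps lowered the energy of the saddle point by three tenths of a kcal/mol.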